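Bonds to make and break in `c1cc(ccc1-c1cnc(N(C(=O)c2cncnc2)C[CH:6]=[CH2:8])[c:5]c1)Cl>>c12[c:5]([CH2:8][CH:6]CN1C(c1cncnc1)=O)cc(cn2)-c1ccc(cc1)Cl`: C8-C5 forms, and C8-C6 turns into a single bond. In kind, the step is a six-membered ring closure by an aryl radical on an allyl group.

Now the neighbours, read off the drawing. C5 is the radical carbon of the pyridine ring, and it is bonded to the ring carbon that carries the amide nitrogen. A single ring carbon separates C5 from the carbon bearing the chlorophenyl group. The amide nitrogen also carries the pyrimidine carbonyl group and the allyl group. In that allyl group, C6 is the inner alkene carbon, with one hydrogen, and C8 is the terminal methylene carbon, with two. The product has a new six-membered ring fused to the pyridine ring. C6 in the product carries the unpaired electron.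

Open questions for these notes: how close do C8 and C5 come at the transition state, how much has C8-C6 stretched there, what is the barrier, and where does the step come out?

The alkene bond in the reactant gives the reference, with C8-C6 of length 1.32 Å at the path's reactant end. The transition state has C8-C5 of length 2.32 Å at the transition state and a C8-C6 distance of 1.34 Å at the saddle point. The product has C8-C5 of length 1.51 Å in the path's last minimum and a C8-C6 distance of 1.49 Å at the end of the path.

For the energies, barriers start from the minimum on the reactant side, in gas-phase electronic energy. Behind the coordinates and energies stands a neural network potential named OrbMol v2. This step carries a 4.6 kcal/mol barrier. It comes with a reaction energy of -40.2 kcal/mol, between the path's two minima. The path was followed from a single starting conformer. The potential imitates ωB97M-V/def2-TZVPD.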